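`CCC[C@H:6]([C:7](C)=[O:9])[SiH:1](C)C`

What happens to the silyl group on this ketone, and how high is the barrier of that step?

Start at the reacting atoms as drawn. C6 carries a propyl chain, one hydrogen and the silicon atom Si1, and it is joined to C7, the carbonyl carbon. C7 carries a methyl group and the doubly bonded oxygen O9. Si1 carries two methyl groups and one hydrogen. The step, with its labels, is `CCC[C@H:6]([C:7](C)=[O:9])[SiH:1](C)C>>CCC/[CH:6]=[C:7](/C)[O:9][SiH:1](C)C`. The step drawn here, read from left to right, is a 1,3-shift of a silyl group from carbon to oxygen.

Take the left side on its own. The reactant is a ketone with a dimethylsilyl group on the carbon next to the carbonyl carbon. C6 is a stereocentre as drawn: its four different neighbours are the propyl chain, the hydrogen, Si1 and C7. The reacting atoms form a chain in the order Si1, C6, C7, O9, with silicon at one end and oxygen at the other. In the reactant, O9 is bonded to C7 alone.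

Four bonds change along that chain. Si1-C6 breaks. Si1-O9 forms, joining the two ends of the chain. C6-C7 rises to a double bond, and C7-O9 drops to a single bond. The propyl chain and the hydrogen stay on C6, the methyl group stays on C7, and the two methyl groups and the hydrogen stay on Si1.

The product is a silyl enol ether, `CCC/[CH:6]=[C:7](/C)[O:9][SiH:1](C)C`. Its new features are the double bond between C6 and C7 and the bond from O9 to Si1, so that O9 now bears both C7 and the silyl group.

Both barriers count from the reactant at its lowest located minimum, at B3LYP-D3(BJ)/def2-SVP in the gas phase, with geometries and harmonic frequencies of that level; in this class one molecule passes through the saddle point. The energy that vibrations keep at absolute zero, the zero-point energy, differs between starting point and saddle point: that difference is added. A correction of -0.8 kcal/mol leads from 37.0 kcal/mol in electronic energy to 36.2 kcal/mol with zero-point energy. 135 reactions counted for the class: a median correction of -1.0 kcal/mol, four in five between -1.2 kcal/mol and -0.8 kcal/mol. A margin of 0.2 kcal/mol around the electronic barrier less 1.0 kcal/mol took in at least four in five of these reactions: keep it for a further reaction. For this reaction the median correction gives 36.0 kcal/mol, the computed barrier 36.2 kcal/mol: a gap of 0.2 kcal/mol, inside the margin.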